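`CCOc1cccc([C:5]#[N+:7][S-:1])c1.Cl[C:6]#[CH:3]`

Which groups sit on the reacting atoms? C5 carries a phenyl ring, and that ring holds an ethoxy group at the meta position, counted from the ring carbon bonded to C5. C6 carries a chlorine atom, and C3 carries a hydrogen atom. N7 and S1 bear no substituent: N7 is bonded to C5 and S1, and S1 is bonded to N7 alone. The formal charges are drawn as plus on N7 and minus on S1.

As drawn, the reaction runs `CCOc1cccc([C:5]#[N+:7][S-:1])c1.Cl[C:6]#[CH:3]>>CCOc1cccc(-[c:5]2[n:7][s:1][c:6](Cl)[cH:3]2)c1`.

The step drawn here, read from left to right, is a 1,3-dipolar cycloaddition of a nitrile sulfide to an alkyne.

Which atoms meet? The nitrile sulfide has C5 at one end and S1 at the other, with N7 between them. The alkyne offers its two carbons, C3 with the hydrogen and C6 with the chlorine. Two bonds form: C5-C3 joins the carbon with the phenyl ring to the carbon with the hydrogen, and S1-C6 joins the sulfur to the carbon with the chlorine.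

What becomes of the triple bonds? C5-N7 is drawn as a triple bond in the nitrile sulfide, and C3-C6 is drawn as a triple bond in the alkyne. In the product each of them is a bond of the new ring, and neither is drawn triple there.

Does anything leave? Every atom of both partners stays in the product, and no bond is drawn as breaking.

What does the product look like? It is a five-membered ring of three carbons, one nitrogen and one sulfur, and the nitrogen and the sulfur are direct neighbours. Going round from C5, one meets N7, S1, C6 and C3, and C3 is bonded back to C5.

Where do the groups end up? The phenyl ring with its ethoxy group stays on C5, beside N7. The chlorine stays on C6, beside S1. The hydrogen stays on C3, which stands between C5 and C6. The ethoxy group and the phenyl ring take part in none of the bond changes of this step.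

Energies are electronic, at B3LYP-D3(BJ)/def2-SVP in the gas phase, counted from the complex of the two partners; how far a bond has come means the share made of its change in Wiberg bond order between the path's two ends. 15.3 kcal/mol is the barrier, -77.4 kcal/mol the reaction energy. At the saddle point C5-C3 measures 2.31 Å (bond order 0.22) and S1-C6 measures 2.76 Å (bond order 0.20).

There the two forming bonds have come 18% of their way on the mean; in its class, 205 steps computed alike, the median is 18% and eight of ten lie between 16% and 20%: this step lies inside that span. These steps split at their median reaction energy, -75.4 kcal/mol: the more downhill half has its saddle points at a median of 17%, the other half at 19%: in this class the bonds have come less far at the saddle points of the more downhill steps; this step is of the more downhill half. Beside two other classes computed alike, from the most downhill on, each with its median reaction energy and the median of how far the bonds have come at its saddle points: this step's own class, 205 steps: -75.4 kcal/mol, 18%; 174 steps of the kind a 6 pi electrocyclic ring closure: -22.7 kcal/mol, 40%; 44 steps of the kind a loss of carbon dioxide from a 1,3,4-oxathiazol-2-one to a nitrile sulfide: +8.6 kcal/mol, 62%. On a next step of this step's class allow for 2 points to either side of the class's median: eight of ten or more of its steps lie within that; less far the more downhill that next step is. With the geometries unchanged, a better level, ωB97M-V/def2-TZVP, gives this step a reaction energy of -85.6 kcal/mol. At ωB97M-V/def2-TZVP the median reaction energy for this step's class would be about -83 kcal/mol in place of -75.4 kcal/mol. At ωB97M-V/def2-TZVP the median reaction energy for the loss of carbon dioxide from a 1,3,4-oxathiazol-2-one to a nitrile sulfide would be about +18 kcal/mol in place of +8.6 kcal/mol.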